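`CNC(=O)[C@H:8]([CH3:6])[O:7][C:3](SC)=[S:1]`

Begin with what is drawn, and trust nothing else yet. C8 carries one hydrogen, an amide carbonyl group, the methyl carbon C6 and the oxygen O7. O7 joins C8 to C3, and C3 bears a methylthio group and the doubly bonded sulfur S1. H6 is one of the three hydrogens on C6. The step as drawn is `CNC(=O)[C@H:8]([CH3:6])[O:7][C:3](SC)=[S:1]>>CNC(=O)[CH:8]=[CH2:6].CS[C:3](=[O:7])[SH:1]`. The step drawn here, read from left to right, is a Chugaev elimination.

Comparing the two sides, H6-S1 forms, H6-C6 breaks and C8-O7 breaks. C6-C8 rises to a double bond, O7-C3 rises to a double bond and C3-S1 drops to a single bond. At the transition state the reacting atoms S1, C3, O7, C8, C6 and H6 form a ring of six atoms.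

What might one claim from the structures alone? The forecaster reasoned that C8-O7 should lengthen first. It argued, mistakenly, that C3 would push electrons toward the departing O7, when this thiocarbonyl carbon in fact draws electrons from O7; it also argued that the amide group would stabilise C8. The hydrogen should then pass to S1 as the double bond develops. The forecaster concluded that the transition state would be late. It expected a single stage with no intermediate shelf. The forecaster judged that the amide group would bring the barrier slightly below that of similar substrates.

Each of these claims can be tested against the path. The level is B3LYP-D3(BJ)/def2-SVP in the gas phase and the energies are given in electronic energy, unless something else is named; a barrier is counted from the minimum at the reactant end of the path. The charges are IAO charges and the bond orders are of Wiberg's kind, in the IAO basis.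

Where do H6-S1, H6-C6 and C8-O7 stand near the start of the stretch in which they change? At 3% of the stretch of the path in which the bonds change the electronic energy at B3LYP-D3(BJ)/def2-SVP in the gas phase is 17.5 kcal/mol above the minimum at the reactant end of the path, with H6-S1 at 2.26 Å (bond order 0.04), H6-C6 at 1.09 Å (0.90), C8-O7 at 1.58 Å (0.81).

Which moves sooner, C8-O7 or H6-S1? The blind forecast that C8-O7 would change before H6-S1 along the path holds: along the path C8-O7 changes before H6-S1. C8-O7 reaches half of its change at 43% of the stretch of the path in which the bonds change, and H6-S1 reaches half of its change at 69% of that stretch. And H6-C6, measured against C8-O7? Along the path H6-C6 lags behind C8-O7: H6-C6 reaches half of its change at 67% of the stretch of the path in which the bonds change. How many stages does the path have? The blind forecast that the path would run in one stage holds: along the path the bonds change in one stage.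

Where does the transition state lie? The transition state lies at 59% of the stretch of the path in which the bonds change. How far have the three forming and breaking bonds moved at that point? The blind forecast that the transition state would be late does not hold: the three forming and breaking bonds have made 46% of their change in bond order at the transition state, on average: by that measure (under 40% early, over 60% late) it is central; where it lies on the way, in per cent of the stretch, is another measure. Does C8-O7 truly stand ahead there? C8-O7 is further along than H6-S1 at the transition state, and at the transition state, H6-C6 is less advanced than C8-O7.

How high is the transition state? One answer is a barrier of 42.3 kcal/mol in electronic energy above the minimum at the reactant end of the path at ωB97M-V/def2-TZVP//B3LYP-D3(BJ)/def2-SVP in the gas phase. The path's own level gives a barrier of 34.7 kcal/mol in electronic energy above the minimum at the reactant end of the path at B3LYP-D3(BJ)/def2-SVP in the gas phase. The blind forecast of 33.0 kcal/mol for the barrier in electronic energy above the minimum at the reactant end of the path at B3LYP-D3(BJ)/def2-SVP in the gas phase lies 1.7 kcal/mol under the calculated value and counts as a hit.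

And on the far side of the transition state, how close has H6 come to S1? At 74% of the stretch of the path in which the bonds change the electronic energy at B3LYP-D3(BJ)/def2-SVP in the gas phase is 30.6 kcal/mol above the minimum at the reactant end of the path, with H6-S1 at 1.53 Å (bond order 0.65), H6-C6 at 1.53 Å (0.27), C8-O7 at 2.25 Å (0.10). At 74% of that stretch the path is not yet at its end: the energy there lies 23.0 kcal/mol above the minimum at the product end of the path. The calculation closes with a reaction energy of 7.6 kcal/mol in electronic energy between the minima at the two ends of the path at B3LYP-D3(BJ)/def2-SVP in the gas phase.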